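`COC(=O)c1ccc([C:8]2=[C:5](Cl)[CH2:7][O:4][C:6](=O)[CH2:2]2)cc1>>COC(=O)c1ccc([C:8]([C:5](Cl)=[CH2:7])=[CH2:2])cc1.O=[C:6]=[O:4]`

`C[Si](C)(C)[C:8]1=[C:5](Cl)[CH2:7][O:4][C:6](=O)[CH2:2]1>>C[Si](C)(C)[C:8]([C:5](Cl)=[CH2:7])=[CH2:2].O=[C:6]=[O:4]`

Taken from left to right as drawn, the one reaction is a retro-hetero-Diels-Alder loss of carbon dioxide from a 3,6-dihydro-2-pyranone to a diene and so is the other.

The single change between the two structures is the group on C8: a benzene ring bearing a methoxycarbonyl group in the 4-(methoxycarbonyl)phenyl member, and a silicon atom bearing three methyl groups in the trimethylsilyl member. On the left-hand side, each member has one molecule with a six-membered ring that holds one ring oxygen atom and a carbonyl group. Its ring runs from C8 through C5, C7, O4, C6 and C2 back to C8, with a double bond between C8 and C5 and a chlorine atom on C5. On the right-hand side, each member has two molecules: an open-chain diene and carbon dioxide.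

Both members lose the same two bonds: C2-C6 and C7-O4 break, and the ring is gone. C2-C8 rises to a double bond, as does C5-C7, while C8-C5 drops to a single bond. These three bonds form the diene chain, with methylene ends at C2 and C7. O4-C6 rises to a double bond, so C6 carries two double bonds to oxygen in carbon dioxide.

On the left-hand side, the changed group sits on C8, a carbon of the ring double bond. On the right-hand side, it sits on C8 as an inner carbon of the diene. C8 is itself an atom whose bonds change, and it stands directly beside C2, which loses its bond to C6. In the 4-(methoxycarbonyl)phenyl member, the methoxycarbonyl group stands across the benzene ring from C8.

A difference of 1.0 kcal/mol or less is too close to call; above that, the lower reaction energy is the more negative or less positive one; the structures of reactants and products were optimised once, at B3LYP-D3(BJ)/def2-SVP, and their harmonic frequencies come from that level too; either member's reaction energy is a difference between the separate, relaxed molecules of the two sides: right-hand side less left-hand side; what is compared throughout is the reaction energy at B3LYP-D3(BJ)/def2-SVP in the gas phase; in the free energies the temperature is 298.15 K and each molecule is an ideal gas at 1 atm; both reactions split one molecule into two; the entropy gained with the new free motion enters only the free energy, with a minus sign. For the reaction energy in electronic energy the calculation returns 3.0 kcal/mol for the 4-(methoxycarbonyl)phenyl member and 4.9 kcal/mol for the trimethylsilyl member; the difference comes to 1.9 kcal/mol, and the lower value belongs to the 4-(methoxycarbonyl)phenyl member. The reaction energies in free energy are -11.7 kcal/mol (the 4-(methoxycarbonyl)phenyl member) and -9.7 kcal/mol (the trimethylsilyl member); the two differ by 2.0 kcal/mol, with the 4-(methoxycarbonyl)phenyl member the lower. The difference, the trimethylsilyl member's reaction energy less the 4-(methoxycarbonyl)phenyl member's, is what a formal exchange would cost or give: the trimethylsilyl member's reaction forwards together with the 4-(methoxycarbonyl)phenyl member's backwards. The step from electronic energy to free energy changes the reaction energy of the 4-(methoxycarbonyl)phenyl member by -14.7 kcal/mol and that of the trimethylsilyl member by -14.6 kcal/mol: the difference goes from +1.9 kcal/mol to +2.0 kcal/mol, a change of 0.1 kcal/mol. Within the class (300 counted pairs from 247 reactions), the median sizes are 14.4 kcal/mol for the shift of a reaction energy and 0.5 kcal/mol for the change of a difference; in eight pairs out of ten the change stays at 1.2 kcal/mol or less; a lower member is named in electronic energy in 215 pairs; in free energy that member stays lower in 176, gives way in 1, and the call is too close in 38; this pair is part of that count. Looking ahead to the next pair of this class, the difference in electronic energy is kept as the estimate in free energy, with 1.2 kcal/mol either way covering eight cases out of ten; the lower member stays the lower in 176 of 215 pairs that can be ranked; the 0.5 kcal/mol of a difference compares with 14.4 kcal/mol for a reaction energy on its own: at least double; what is measured is the change of the kind of energy, not the error of the harmonic treatment. Held against that rule, this pair's difference changes by 0.1 kcal/mol, within the rule's 1.2 kcal/mol; in electronic energy as in free energy, the lower reaction energy belongs to the 4-(methoxycarbonyl)phenyl member.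

How often such an estimate holds was counted on some computed cases of the class; for further cases it may hold less often.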